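A: Start at the reactant end, with every bond of `C[CH:6]1[NH:3][NH:9][CH2:4][CH:7]1C` still as drawn. It is a ring of five atoms: C6, N3, N9, C4 and C7. C6 and C7 each carry a methyl group, and N3 and N9 each carry a hydrogen.

B: And the products?

A: Two fragments, `[H]/[N:3]=[NH+:9]/[CH2-:4]` and `C/[CH:6]=[CH:7]\C`. The three-atom piece keeps N3, N9 and C4. The alkene keeps C6 and C7 with their methyl groups.

B: So the ring has to open in two places.

A: Yes. C7-C4 breaks and C6-N3 breaks. Inside the alkene fragment, C7-C6 rises to a double bond. In the other fragment, N3-N9 rises to a double bond. All reacting atoms belong to the ring of five, and that ring is also the shape of the transition state.

B: Then I have three questions. Does the ring open in one go or through a stop on the way? Where on the path does the transition state lie? And how do the two breaking bonds stand relative to each other there?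

A: On the shape of the path, the path runs in one stage.

B: Before you quote anything further, say what your quantities mean.

A: For the bonds, bond orders are Wiberg bond orders in the IAO basis and charges are IAO charges. For the energies, unless something else is named, an energy here is an electronic energy at B3LYP-D3(BJ)/def2-SVP in the gas phase, and a barrier is counted from the minimum at the reactant end of the path.

B: Good. Now go to the top of the path and look at the two ring bonds that are opening.

A: As for its place, the transition state comes at 56% of the stretch of the path in which the bonds change. The calculation gives that at 56% of the stretch of the path in which the bonds change the electronic energy at B3LYP-D3(BJ)/def2-SVP in the gas phase is 52.2 kcal/mol above the minimum at the reactant end of the path, with C7-C4 at 2.32 Å (bond order 0.31), C6-N3 at 2.28 Å (0.31).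

B: How does that point rate on the way from ring to fragments?

A: Judged by how far the bond changes have come, the transition state is late.

B: And my third question, one bond against the other?

A: The calculation finds that at the transition state, C6-N3 and C7-C4 are about equally far along.

B: What is the barrier, then, and what does a second method make of it on the same geometry?

A: The path's own result is a barrier of 52.2 kcal/mol in electronic energy above the minimum at the reactant end of the path at B3LYP-D3(BJ)/def2-SVP in the gas phase. Beside it the calculation gives a barrier of 61.2 kcal/mol in electronic energy above the minimum at the reactant end of the path at ωB97M-V/def2-TZVP//B3LYP-D3(BJ)/def2-SVP in the gas phase.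

B: Move on to the product end. I want to see how the two fragments stand to each other across the old ring bonds, and where the energy is there.

A: The calculation shows that at 98% of the stretch of the path in which the bonds change the electronic energy at B3LYP-D3(BJ)/def2-SVP in the gas phase is 46.2 kcal/mol above the minimum at the reactant end of the path, with C7-C4 at 2.86 Å (bond order 0.05), C6-N3 at 2.72 Å (0.06).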